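The forecaster thought first of the ring in the step `COC(=O)[c:7]1[n:4][n:9][cH:10][n:8][n:5]1.CN(C)C(=O)[C:3]#[CH:2]>>COC(=O)[C@@:7]12[N:4]=[N:9][C@@H:10]([N:8]=[N:5]1)[C:3](C(=O)N(C)C)=[CH:2]2`: C7 and C10 should serve as the ends of a diene, and the alkyne carbons C2 and C3 should add across them. The step drawn here, read from left to right, is a Diels-Alder reaction of an azine with an alkyne. Partner A is `COC(=O)[c:7]1[n:4][n:9][cH:10][n:8][n:5]1`, which bears N4, N5, C7, N8, N9 and C10, and partner B is `[CH:2]#[C:3]C(=O)N(C)C`, which bears C2 and C3.

The forecaster reasoned that the two nitrogens flanking each ring carbon would make that carbon strongly electrophilic. It reasoned that the ester on C7 would lower the unoccupied level of partner A further. Partner A should then accept electrons from partner B despite the withdrawing amide on C3. The forecaster argued that this amide would give the terminal carbon C2 the larger share of the donating orbital, mistaking C2 for the nucleophilic end; the amide in fact makes C2 the electrophilic end, with the larger share of the accepting orbital. It assumed that C2 would also be the freer end of the triple bond. It judged C7 to be the more electron-poor of the two ring carbons. The amide was thought to meet the ring at the C10-C3 contact. The C7-C2 contact should therefore be the more advanced of the two, with C10-C3 trailing by a clear margin. The forecaster reasoned that two electron-poor partners should match only moderately and that an alkyne would be a less willing partner than an alkene. It expected those two factors to set the height of the barrier above the complex of the two partners. It thought that a large driving force toward the bicycle would offset part of what the ring gives up. It pictured the transition state as central.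

In the drawn product, N4-N9 and N5-N8 are double bonds, C2-C3 is a double bond too, and C7 and C10 are the bridgeheads of a bicycle.

Here the level is ωB97M-V/def2-TZVP//B3LYP-D3(BJ)/def2-SVP in the gas phase, energies are told in electronic energy and a barrier is measured from the complex of the two partners, save where something else is named. Among the frontier orbitals, partner A has the LUMO of partner A at -3.3 eV at B3LYP-D3(BJ)/def2-SVP and partner B has the HOMO of partner B at -6.8 eV at B3LYP-D3(BJ)/def2-SVP. Between the two partners, the gap from the HOMO of partner B to the LUMO of partner A at B3LYP-D3(BJ)/def2-SVP, 3.5 eV, is smaller than the gap from the HOMO of partner A to the LUMO of partner B at B3LYP-D3(BJ)/def2-SVP, 5.9 eV. The located saddle point has a single imaginary frequency of 444i cm-1, and the path has a single stage.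

The climb to that point is the next question. On the geometries optimised at B3LYP-D3(BJ)/def2-SVP, the saddle point's and those of the minima on both sides, the barrier in electronic energy above the complex of the two partners in the gas phase comes to 22.5 kcal/mol at B3LYP-D3(BJ)/def2-SVP, 20.6 kcal/mol at B3LYP-D3(BJ)/6-31G(d), 21.9 kcal/mol at B3LYP-D3(BJ)/def2-TZVP, 23.6 kcal/mol at M06-2X/def2-TZVP and 23.3 kcal/mol at ωB97M-V/def2-TZVP. The blind forecast of 23.0 kcal/mol for the barrier in electronic energy above the complex of the two partners at ωB97M-V/def2-TZVP//B3LYP-D3(BJ)/def2-SVP in the gas phase proved 0.3 kcal/mol too low, which counts as a hit. Beyond the saddle point stands a reaction energy that comes to -34.5 kcal/mol in electronic energy between the minima at the two ends of the path at ωB97M-V/def2-TZVP//B3LYP-D3(BJ)/def2-SVP in the gas phase.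

The geometry of the saddle point comes next, and the optimised structure has C7-C2 measuring 2.13 Å at the transition state. The forecast of 2.20 Å for C7-C2 proved 0.07 Å too long, which counts as a hit. The second new bond appears as C10-C3 measuring 2.21 Å. The forecast of 2.45 Å for C10-C3 proved 0.24 Å too long. The path ends with C7-C2 measuring 1.48 Å at the product end of the path and C10-C3 measuring 1.49 Å.

How far have the bonds come at the saddle point? Charges are IAO charges and bond orders are Wiberg bond orders in the IAO basis, at B3LYP-D3(BJ)/def2-SVP. The new bonds appear as C7-C2 with a bond order of 0.34 at the transition state and C10-C3 with a bond order of 0.30. Elsewhere in the reacting atoms stand N5-N8 with a bond order of 1.60, N4-N9 with a bond order of 1.58 and C2-C3 with a bond order of 2.46. C7-C2 has covered 32% of the way to its product bond order, and C10-C3 has covered 29% of the way to its product bond order. The calculation assigns the pair a synchronicity of 0.95 at the transition state. On average the two forming bonds stand at 31% of their change in bond order at the transition state. The blind forecast that the transition state would be central does not hold: the saddle point is early.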